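What could the forecaster see, and what not? It had the structures, the list of bonds that change, the method and the medium. It had no number from the calculation. I start from the same place.

The reactant is `C[C@@H:7]1[O:2][C:8](=O)[CH2:5]1`. I count the ring: C7, O2, C8, C5. Four atoms. C7 carries a methyl group. C8 carries the carbonyl oxygen. C5 is a methylene. The products are `C[CH:7]=[CH2:5]` and `O=[C:8]=[O:2]`. So the ring falls into two pieces. C5-C8 breaks. C7-O2 breaks. C7-C5 rises to a double bond, and so does C8-O2. The four reacting atoms are the ring itself.

Now the forecast. The forecaster reasoned that a four-membered ring with one heteroatom should not come apart with both bonds stretching evenly. It expected an uneven transition state, with the carbon-carbon bond stretched further than the carbon-oxygen bond. The forecaster thought that the methyl group would help to hold positive charge on C7, and that the carboxylate-like side would hold the negative charge. On the energy, the forecaster reasoned that two sigma bonds breaking in the same step should keep the climb high. It expected a fragmentation of this kind to need heating, and it guessed the barrier from that. On the position, the forecaster argued that a release of energy should pull the saddle point toward the reactant side, while the stretched carbon-carbon bond would push it the other way. Weighing both, the forecaster concluded that the transition state would be central.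

I commit to that and turn to the calculation. Geometry comes next. The ring begins with C5-C8 measuring 1.53 Å at the reactant end of the path and C7-O2 measuring 1.47 Å. At the saddle point the calculation gives lengths of 1.80 Å for C5-C8 and 2.14 Å for C7-O2 at the transition state.

How far has each bond gone? I need a convention for that: the charges are IAO charges and the bond orders are of Wiberg's kind, in the IAO basis, at B3LYP-D3(BJ)/def2-SVP. With it, the bond order of C5-C8 at the transition state, 0.55, is larger than that of C7-O2, 0.21. In terms of progress, C5-C8 has covered 42% of the way to its product bond order at the transition state, and C7-O2 has covered 77% of the way to its product bond order. The calculation says it in one clause: at the transition state, C7-O2 is further along than C5-C8. The two bonds that stay show a bond order of 1.28 for C7-C5 at the transition state and a bond order of 1.48 for C8-O2. As a measure of evenness the calculation gives a synchronicity of 0.71 at the transition state. On the shape of the path, the path runs in one stage.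

Where does the charge sit? The ring oxygen begins with -0.37 e on O2 at the reactant end of the path. At the saddle point the calculation puts -0.51 e on O2 at the transition state and 0.12 e on C7. The methine carbon had 0.11 e on C7 at the reactant end of the path.

For the position I take the average: on average the two breaking bonds stand at 59% of their change in bond order at the transition state.

Now the energies. One convention holds for them: the level is ωB97M-V/def2-TZVP//B3LYP-D3(BJ)/def2-SVP in the gas phase and the energies are given in electronic energy, unless something else is named; a barrier is counted from the minimum at the reactant end of the path. For the climb the calculation gives a barrier of 41.3 kcal/mol in electronic energy above the minimum at the reactant end of the path at ωB97M-V/def2-TZVP//B3LYP-D3(BJ)/def2-SVP in the gas phase. Across the whole step it gives a reaction energy of -9.3 kcal/mol in electronic energy between the minima at the two ends of the path at ωB97M-V/def2-TZVP//B3LYP-D3(BJ)/def2-SVP in the gas phase.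

I go through the guesses one by one. On the carbon-carbon bond: the blind forecast of 2.20 Å for C5-C8 at the transition state came out 0.40 Å too long. On the carbon-oxygen bond: the forecast of 1.90 Å for C7-O2 came out 0.24 Å too short. On where the saddle point lies: the blind forecast that the transition state would be central holds: the saddle point is central. On the climb: the blind forecast of 45.0 kcal/mol for the barrier in electronic energy above the minimum at the reactant end of the path at ωB97M-V/def2-TZVP//B3LYP-D3(BJ)/def2-SVP in the gas phase came out 3.7 kcal/mol too high.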